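A: On seeing `C#[C:8]/[C:5]([NH2:6])=[CH:7]/C` turn into `C#[C:8][CH:7](C)[C-:5]=[NH2+:6]`, the forecaster thought at once of a shift of the ethynyl group from one carbon to its neighbour. C5-C8 breaks and C7-C8 forms. In the product as drawn, C5 bears a negative formal charge and is joined only to C7 and to the nitrogen N6, which bears the positive one.

B: And what did it make of that product?

A: The forecaster reasoned that a conjugated and stable starting molecule would be torn apart to leave a carbon with too few partners. It thought that only the lone pair on the amino nitrogen would steady that carbon. The forecaster concluded that the step should cost a great deal of energy.

B: How did it get from there to a barrier?

A: The forecaster argued that the barrier should be the cost of the reaction plus whatever the reverse shift needs. It thought that the amino group would help, and it thought that the ethynyl group would migrate well because its pi system could bridge C5 and C7 at once. Even with that help, a barrier of great height was expected.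

B: And the geometry at the top?

A: The forecaster reasoned that the transition state of so costly a step should come late and look like the product. It pictured C8 bridging unevenly. The old bond to C5 was expected to be largely gone, and the new bond to C7 was expected to be somewhat the shorter of the two.

B: Then to the calculation, geometry to begin with. Three of the labelled atoms, C5, C7 and C8, make a ring at the saddle point, with N6 outside it. Where does the migrating carbon sit relative to C7?

A: The optimised saddle point has C7-C8 at 1.59 Å at the transition state, against C7-C8 at 1.47 Å at the product end of the path. On that distance, the blind forecast of 1.88 Å for C7-C8 at the transition state is 0.29 Å longer than the calculated value.

B: And the bond that is being given up?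

A: It starts with C5-C8 at 1.44 Å at the reactant end of the path, and the saddle point shows C5-C8 at 1.57 Å at the transition state. The forecast of 2.00 Å for C5-C8 is 0.43 Å longer than the calculated value.

B: Lengths are one gauge. What do the bond orders say about how far each bond has come?

A: A word on terms: by bond order is meant the Wiberg bond order in the IAO basis, by charge the IAO charge, at B3LYP-D3(BJ)/def2-SVP. The bridging carbon keeps a C5-C8 bond order of 0.77 at the transition state and already has a C7-C8 bond order of 0.73. As progress, C7-C8 stands at 71% of its change in bond order, while C5-C8 stands at 31% of its change in bond order.

B: What of the two bonds that only change their order?

A: The calculation finds a C5-N6 bond order of 1.31 and a C5-C7 bond order of 1.17.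

B: And the average over the forming and the breaking bond?

A: There the two forming and breaking bonds have made 51% of their change in bond order on average. As to where the saddle point lies on the path, the blind forecast that the transition state would be late does not hold: this is a central transition state.

B: Does the path show any pause between the two events?

A: In the computed path, the path runs in one stage, and along the path C7-C8 changes before C5-C8.

B: Now the energies. What convention applies?

A: For everything that comes now, unless something else is named, an energy here is an electronic energy at ωB97M-V/def2-TZVP on geometries from B3LYP-D3(BJ)/def2-SVP in the gas phase, and a barrier is counted from the minimum at the reactant end of the path. Between its two ends the step has a reaction energy in electronic energy between the minima at the two ends of the path at ωB97M-V/def2-TZVP//B3LYP-D3(BJ)/def2-SVP in the gas phase that comes to 30.2 kcal/mol.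

B: And the height of the saddle point?

A: The shift of the ethynyl group has a barrier in electronic energy above the minimum at the reactant end of the path at ωB97M-V/def2-TZVP//B3LYP-D3(BJ)/def2-SVP in the gas phase that comes to 68.7 kcal/mol. Concerning this height, the blind forecast of 58.0 kcal/mol for the barrier in electronic energy above the minimum at the reactant end of the path at ωB97M-V/def2-TZVP//B3LYP-D3(BJ)/def2-SVP in the gas phase lies 10.7 kcal/mol under the calculated value.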